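I have this bicyclic compound in front of me: before any number, what can I read off its structures, and which of its bonds change?

Begin with the groups on and beside the reacting atoms, in the reaction as drawn: `COC[C@H]1C[C@@:4]2(C(=O)OC)[CH:5]=[CH:7][C@@H:6]1[O:8][C:9]2=O>>COC[C@H]1C[C:4](C(=O)OC)=[CH:5][CH:7]=[CH:6]1.O=[C:9]=[O:8]`. The step drawn here, read from left to right, is a retro-Diels-Alder loss of carbon dioxide from the bicyclic adduct of a 2-pyrone and an alkene.

C4 carries a methyl ester group and is bonded to a ring methylene, to C5 and to the carbonyl carbon C9. C6 carries one hydrogen and is bonded to the ring oxygen O8, to C7 and to the ring carbon that bears the methoxymethyl group. On the left stands a single molecule with three bridges between C4 and C6. The ring methylene and the carbon bearing the methoxymethyl group make up one bridge, the alkene carbons C5 and C7 the second, and O8 and C9 the third.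

On the right stand two molecules. One is carbon dioxide, built from C9, O8 and the carbonyl oxygen of C9. The other is a six-membered ring of carbon atoms with two carbon-carbon double bonds.

Two bonds break: C4-C9 and C6-O8. No pair of atoms is joined on the right that was unjoined on the left. C4-C5 rises to a double bond, and C7-C6 rises to a double bond. C5-C7 drops to a single bond. O8-C9 rises to a double bond, and C9 ends up with two double bonds to oxygen.

The energies are electronic, in the gas phase; by reaction energy is meant the difference between the separate, relaxed molecules of the two sides; the two levels differ in how the energy is computed, not in the structures: the geometries are those of B3LYP-D3(BJ)/def2-SVP. At M06-2X/def2-TZVP this step's reaction energy is -7.4 kcal/mol; at ωB97M-V/def2-TZVP it is -5.5 kcal/mol: the reaction energy shifts by +1.9 kcal/mol. For this class (384 counted steps), shifts run from +1.4 kcal/mol to +2.4 kcal/mol in eight cases of ten, with a median of +1.8 kcal/mol; among those counted, this step lies inside that span. With a further step of this class in hand, the class's rule gives that step's reaction energy at ωB97M-V/def2-TZVP as the one at M06-2X/def2-TZVP plus 1.8 kcal/mol, usually to within 0.6 kcal/mol (how far that span reaches from its median); it is the shift's spread that the margin measures: how near either level comes to the true value is another matter. On this step: -7.4 kcal/mol plus 1.8 kcal/mol gives -5.6 kcal/mol, against -5.5 kcal/mol at ωB97M-V/def2-TZVP, a gap of 0.1 kcal/mol, inside the margin.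

How often such an estimate holds was counted on some computed cases of the class; for further cases it may hold less often.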